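Which groups sit on the atoms that react in `C/[C:4](=[C:2](\C)[CH:8](C)N)[NH2:9]>>[H]/[N:9]=[C:4](C)/[C:2](C)=[C:8](\C)N.[H][H]`? Read the drawing and nothing else. The nitrogen N9 is an amino group, bearing H9 and one further hydrogen, and it hangs on C4. C4 also bears a methyl group and is drawn with a double bond to C2. C2 bears a methyl group of its own and is joined by a single bond to C8. C8 is the saturated carbon of the chain: it carries H8, a third methyl group and a second amino group. So H9 and H8 sit at the two ends of a chain of four heavy atoms, N9, C4, C2 and C8.

What does the drawing demand of these atoms? H9 and H8 leave as a hydrogen molecule, so H8-H9 forms, while C8-H8 and N9-H9 break. One bond forms and two break. C8-C2 rises to a double bond, C2-C4 drops to a single bond and C4-N9 rises to a double bond. Counting H9, N9, C4, C2, C8 and H8 gives the ring of six atoms that the reacting atoms form in the transition state.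

The drawing leaves open what all this costs and in what sequence the bonds move. A forecaster answered these questions blind. Each answer needs testing.

The forecaster reasoned that C8-H8 and N9-H9 must loosen while H8-H9 builds, and it concluded that the path should run in a single stage through a cyclic transition state. The forecaster argued that bringing the two hydrogens close would be costly while their parent bonds stretch. It reasoned that H8-H9 would be the only bond made. It thought that the methyl groups and the amino group on C8 would help a little. The forecaster judged the overall change to be roughly thermoneutral to mildly endothermic, and it concluded that the transition state would feel little downhill pull. From all this the forecaster expected a costly step. The forecaster mistook N9-H9, which is more polar than C8-H8 but stiffer, for the more polarizable bond and the more readily stretched, so it expected N9-H9 to lengthen ahead of the formation of H8-H9. The forecaster judged that a near-thermoneutral reaction would put the transition state in a central position.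

Now the tests. From where, and in what terms, is anything counted? Barriers are counted from the minimum at the reactant end of the path; unless something else is named they are given in electronic energy, in the gas phase, at B3LYP-D3(BJ)/def2-SVP. Charges are IAO charges and bond orders are Wiberg bond orders in the IAO basis.

Does the path pause anywhere? That has to be settled before anyone speaks of a single top. The blind forecast that the path would run in one stage holds: the path has a single stage.

What is there to look at on the climb? The three bonds around H9 and H8, each by its length and its bond order. In the calculation, at 23% of the stretch of the path in which the bonds change the electronic energy at B3LYP-D3(BJ)/def2-SVP in the gas phase is 34.2 kcal/mol above the minimum at the reactant end of the path, with H8-H9 at 1.31 Å (bond order 0.14), C8-H8 at 1.56 Å (0.61), N9-H9 at 1.08 Å (0.76).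

Where does the top of the climb lie, and how high is it? The transition state comes at 45% of the stretch of the path in which the bonds change. The calculation yields a 45.5 kcal/mol barrier in electronic energy above the minimum at the reactant end of the path at B3LYP-D3(BJ)/def2-SVP in the gas phase. Beside it stands a 53.5 kcal/mol barrier in electronic energy above the minimum at the reactant end of the path at ωB97M-V/def2-TZVP//B3LYP-D3(BJ)/def2-SVP in the gas phase. On the height, the blind forecast of 60.0 kcal/mol for the barrier in electronic energy above the minimum at the reactant end of the path at B3LYP-D3(BJ)/def2-SVP in the gas phase lies 14.5 kcal/mol over the calculated value. The blind forecast that the transition state would be central holds: judged by how far the bond changes have come, the transition state is central.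

Do the three bonds change together, or one after the other? Each of them can be dated by a single mark on the path. C8-H8 reaches half of its change at 33% of the stretch of the path in which the bonds change, N9-H9 reaches half of its change at 43% of that stretch, and H8-H9 reaches half of its change at 45% of that stretch. At the transition state, N9-H9 and H8-H9 are about equally far along. As for the sequence, the blind forecast that N9-H9 would change before H8-H9 along the path stays open: the calculation does not settle it.

One more look at the same three bonds is needed past the top. The computed path has it that at 100% of the stretch of the path in which the bonds change the electronic energy at B3LYP-D3(BJ)/def2-SVP in the gas phase is 31.0 kcal/mol above the minimum at the reactant end of the path, with H8-H9 at 0.76 Å (bond order 0.91), C8-H8 at 2.41 Å (0.02), N9-H9 at 1.89 Å (0.08). The point at 100% of that stretch is not the path's end: its energy stands 11.3 kcal/mol above the minimum at the product end of the path. The whole step comes out with a reaction energy of 19.7 kcal/mol in electronic energy between the minima at the two ends of the path at B3LYP-D3(BJ)/def2-SVP in the gas phase. At this level the step lies further uphill than the roughly thermoneutral to mildly endothermic change that the forecaster expected.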